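Question: for the rearrangement of `C=COC/C=C/Br` to `C=C[C@H](Br)CC=O` through a boat-shaped transition state, how high is the barrier, how long are the two reacting bonds at the saddle point, and where along the way does that saddle point lie?

The forecaster thought at once of a sigmatropic shift of an allyl vinyl ether, run in a single act with no intermediate. The drawn structures show what has to happen. In the labelled reactant `Br/[CH:9]=[CH:4]/[CH2:3][O:2][CH:1]=[CH2:7]` the vinyl end C7 and the bromine-bearing carbon C9 are the two termini of a chain of six atoms. C7-C9 forms and O2-C3 breaks. C1-O2 rises to a double bond, which gives the aldehyde of the product. C3-C4 rises to a double bond as well, while C7-C1 drops to a single bond and C4-C9 drops to a single bond. The reacting atoms form a ring of six atoms at the transition state, and the shape studied is the boat.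

For the barrier, the forecaster reasoned from the chair path of an allyl vinyl ether that bears no helping groups. It expected the boat to cost extra, since the two inner carbons would eclipse each other and would come closer. The forecaster judged that the bromine on C9 should shift the barrier neither up nor down by much. The guessed barrier was the chair value with the boat penalty added on top.

For the geometry, the forecaster argued that bond breaking should run somewhat in front of bond making. It reasoned that the emerging carbonyl group would ease the cleavage of the allylic carbon-oxygen bond while the new carbon-carbon bond would still be long. The forecaster pictured the boat ring as a little more open than a chair, so it expected both distances to be stretched accordingly. To the forecaster, the saddle point should lie midway between the two ends of the path.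

Now to the calculation, geometry before energy. The ether bond starts with O2-C3 at 1.42 Å at the reactant end of the path, and the optimised saddle point has O2-C3 at 2.00 Å at the transition state. On this breaking bond, the forecast of 1.95 Å for O2-C3 is 0.05 Å shorter than the calculated value and counts as a hit. The new carbon-carbon bond is followed from the other side: the saddle point shows C7-C9 at 2.40 Å, and the path ends with C7-C9 at 1.53 Å at the product end of the path. The blind forecast of 2.30 Å for C7-C9 at the transition state is 0.10 Å shorter than the calculated value and counts as a hit.

How far has each bond come at that geometry? A word on definitions is needed for this: the charges are IAO charges and the bond orders are of Wiberg's kind, in the IAO basis, at B3LYP-D3(BJ)/def2-SVP. The computed structure carries a C7-C9 bond order of 0.31 at the transition state and an O2-C3 bond order of 0.37. Expressed as progress, C7-C9 has covered 31% of the way to its product bond order, and O2-C3 has covered 61% of the way to its product bond order. The four bonds that only change their order stand at a C1-O2 bond order of 1.44, a C3-C4 bond order of 1.44 and a C7-C1 bond order of 1.49, with a C4-C9 bond order of 1.48 for the fourth. For the pair that forms and breaks, the two forming and breaking bonds have made 46% of their change in bond order on average. As to the place of the saddle point on the path, the blind forecast that the transition state would be central holds: this is a central transition state.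

The energies come with a convention: what follows is free energy (harmonic, 1 M) at ωB97X-D/def2-SVP on geometries from B3LYP-D3(BJ)/def2-SVP in the gas phase wherever nothing else is named, with each barrier counted from the reactant at its lowest located minimum. The rearrangement as a whole has a reaction energy in free energy (harmonic, 1 M) between the separate, relaxed molecules of the two sides at ωB97X-D/def2-SVP//B3LYP-D3(BJ)/def2-SVP in the gas phase that comes to -18.8 kcal/mol. A continuum of acetonitrile was also tried, and going from the gas phase to the SMD (solvation model based on density) continuum model of acetonitrile at B3LYP-D3(BJ)/def2-SVP, in electronic energy, lowers the barrier, counted from the reactant at its lowest located minimum, by 1.1 kcal/mol. Other levels of theory on the same geometry were tested too; one of them yields a barrier of 32.2 kcal/mol in free energy (harmonic, 1 M) above the reactant at its lowest located minimum at B3LYP-D3(BJ)/def2-SVP in the gas phase. Another gives a barrier of 38.5 kcal/mol in free energy (harmonic, 1 M) above the reactant at its lowest located minimum at ωB97X-D/def2-TZVP//B3LYP-D3(BJ)/def2-SVP in the gas phase. The climb that answers the question is a barrier of 40.1 kcal/mol in free energy (harmonic, 1 M) above the reactant at its lowest located minimum at ωB97X-D/def2-SVP//B3LYP-D3(BJ)/def2-SVP in the gas phase. Set against that number, the blind forecast of 32.0 kcal/mol for the barrier in free energy (harmonic, 1 M) above the reactant at its lowest located minimum at ωB97X-D/def2-SVP//B3LYP-D3(BJ)/def2-SVP in the gas phase lies 8.1 kcal/mol under the calculated value.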